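A: The forecaster could see the structures, the bonds that change, the level and the medium, and it saw no number from the calculation. The step as drawn is `CS[C:8](=[S:2])[O:1][CH2:9][CH2:7]OC(C)C>>CS[C:8]([SH:2])=[O:1].CC(C)O[CH:7]=[CH2:9]`.

B: What class does that belong to?

A: As drawn, from left to right, this step is a Chugaev elimination.

B: Read the drawing for me. What has to happen to the atoms?

A: S2 takes up H7 from C7. H7-S2 forms, while H7-C7 and C9-O1 break. C7-C9 rises to a double bond, O1-C8 rises to a double bond, and C8-S2 drops to a single bond. The reacting atoms H7, S2, C8, O1, C9 and C7 form a ring of six at the transition state.

B: What barrier would someone reach from the structures alone?

A: The forecaster reasoned that the oxygen of the isopropoxy group on C7 would conjugate with the forming double bond. It expected this to help the product, and to help the transition state to a smaller degree. It also thought that a hydrogen on a carbon bearing oxygen would get no help in its transfer to sulfur. The forecaster concluded that the net effect would be a somewhat lowered barrier against a plain alkyl analogue.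

B: And the lengths at the transition state?

A: The forecaster expected C9-O1 to be stretched past a normal single bond and still some way from broken. It thought the large, polarizable sulfur could reach H7 over a long distance. H7-S2 should therefore be stretched against the finished bond and should already be interacting.

B: Where would that put the transition state on the way from reactant to products?

A: The forecaster reasoned that bond making and bond breaking would be balanced, and that the transition state should lie centrally between the two ends.

B: Then on to the calculation. On what footing do its energies stand?

A: Unless something else is named, an energy here is an electronic energy at ωB97M-V/def2-TZVP on geometries from B3LYP-D3(BJ)/def2-SVP in the gas phase, and a barrier is counted from the reactant at its lowest located minimum.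

B: How high is the climb?

A: The calculation arrives at a barrier in electronic energy above the reactant at its lowest located minimum at ωB97M-V/def2-TZVP//B3LYP-D3(BJ)/def2-SVP in the gas phase that comes to 47.4 kcal/mol. The blind forecast of 34.0 kcal/mol for the barrier in electronic energy above the reactant at its lowest located minimum at ωB97M-V/def2-TZVP//B3LYP-D3(BJ)/def2-SVP in the gas phase was 13.4 kcal/mol too low.

B: And the step as a whole?

A: It carries a 5.7 kcal/mol reaction energy in electronic energy between the separate, relaxed molecules of the two sides at ωB97M-V/def2-TZVP//B3LYP-D3(BJ)/def2-SVP in the gas phase.

B: Go to the geometry. Take the carbon-oxygen bond that breaks.

A: The path opens with a C9-O1 distance of 1.43 Å at the reactant end of the path and reaches a C9-O1 distance of 2.02 Å at the transition state. The forecast of 2.05 Å for C9-O1 was 0.03 Å too long, which counts as a hit.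

B: What about the hydrogen in transit?

A: Its old bond runs from an H7-C7 distance of 1.10 Å at the reactant end of the path to an H7-C7 distance of 1.22 Å at the transition state. Its new partner comes with an H7-S2 distance of 1.36 Å at the product end of the path and an H7-S2 distance of 1.87 Å at the transition state. The forecast of 1.70 Å for H7-S2 was 0.17 Å too short.

B: Lengths are one measure. How far has the bonding itself come?

A: Bond orders are Wiberg bond orders in the IAO basis and charges are IAO charges, at B3LYP-D3(BJ)/def2-SVP. The three drawn changes appear as H7-S2 with a bond order of 0.27 at the transition state, H7-C7 with a bond order of 0.61 and C9-O1 with a bond order of 0.36. Beside them stand C7-C9 with a bond order of 1.27, O1-C8 with a bond order of 1.46 and C8-S2 with a bond order of 1.34.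

B: And the charges on the heteroatoms of the ring?

A: O1 shows a charge of -0.30 e on O1 at the reactant end of the path and then a charge of -0.42 e on O1 at the transition state. For S2 the pair is a charge of -0.20 e on S2 at the reactant end of the path and a charge of -0.18 e on S2 at the transition state.

B: Put the bond orders on a scale of progress.

A: C9-O1 has covered 60% of the way to its product bond order. H7-S2 has covered 30% of the way to its product bond order, and H7-C7 has covered 34% of the way to its product bond order. Over the three, the three forming and breaking bonds have made 42% of their change in bond order on average.

B: What of the sequence along the way?

A: Along the path H7-C7 lags behind C9-O1, and the path runs in one stage.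

B: So where does the transition state sit?

A: The blind forecast that the transition state would be central holds: this is a central transition state.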